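`CC[C@@H:8]1[C:3](=O)[C:6](OC)=[C:4]1OC`

The bonds to be made and broken are those among C3, C4, C6 and C8 in `CC[C@@H:8]1[C:3](=O)[C:6](OC)=[C:4]1OC>>CC/[CH:8]=[C:4](\OC)[C:6](OC)=[C:3]=O`. As drawn, from left to right, this step is an electrocyclic ring opening of a cyclobutenone to a vinylketene. The reactant `CC[C@@H:8]1[C:3](=O)[C:6](OC)=[C:4]1OC` is a four-membered carbocycle whose ring atoms run C3, C6, C4, C8 and back to C3. C3 is the ketone carbon, and its carbonyl oxygen stands outside the ring. C6 and C4 are the two alkene carbons of the ring, joined by the drawn double bond, and each of them bears a methoxy group. C8 is the one saturated ring atom: a stereocentre that bears a hydrogen and an ethyl group and is bonded to both C3 and C4. Each of the four ring bonds takes part in the step. C3-C8, the single bond between the ketone carbon and the saturated carbon, breaks. No bond forms between atoms that are unbonded in the reactant, and reactant and product are isomers, one molecule on each side of the arrow. C3-C6 rises to a double bond, C4-C8 rises to a double bond, and C6-C4 drops to a single bond. The product `CC/[CH:8]=[C:4](\OC)[C:6](=[C:3]=O)OC` is an open chain, and the ring of the reactant is gone. At one end stands the new ketene unit: C3 now has two neighbours, its oxygen and C6, and is doubly bonded to each, while C6 retains its methoxy group. At the other end, C8 is a stereocentre no longer: it bears its hydrogen and its ethyl group and is doubly bonded to C4, which retains its methoxy group. As drawn, the ethyl group and the methoxy group on C4 stand on the same side of the C4-C8 double bond. In this class one molecule passes through the saddle point; level, geometries and harmonic frequencies: B3LYP-D3(BJ)/def2-SVP; an ideal gas, 298.15 K, 1 atm; barriers count from the minimum at the reactant end of the path. A Gibbs free energy of activation adds to the electronic barrier the changes in zero-point energy, thermal enthalpy and, times minus the temperature, entropy. This reaction's barrier: 27.3 kcal/mol in electronic energy, 25.6 kcal/mol in free energy; the correction is -1.7 kcal/mol. Over 96 counted reactions of the class: a median of -1.4 kcal/mol, -2.0 kcal/mol to -1.0 kcal/mol for four in five; here it lies inside that range. What to try on a further reaction of the class: take off 1.4 kcal/mol, allow a margin of 0.6 kcal/mol; at least four cases in five stayed inside that. 27.3 kcal/mol less 1.4 kcal/mol leaves 25.9 kcal/mol; computed: 25.6 kcal/mol; the gap, 0.3 kcal/mol, lies inside the margin.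

How often such an estimate holds was counted on some computed cases of the class; for further cases it may hold less often.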